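Which groups sit on or next to the reacting atoms? The step as drawn is `COc1ccc([C:4](=O)[O:5]/[CH:3]=[CH:6]\[C:7](C)=[O:1])cc1>>COc1ccc([C:4](=O)[O:1]/[C:7](C)=[CH:6]\[CH:3]=[O:5])cc1`.

As drawn, from left to right, this step is a 1,5-shift of an acyl group between the two oxygens of an enol ester of a 1,3-dicarbonyl compound.

What does the acyl carbon carry? C4 is the carbonyl carbon of the ester group. It bears a doubly bonded oxygen, a benzene ring with a methoxy group para to C4, and a single bond to O5.

What links the two oxygens in the reactant? A chain of five atoms runs from O5 through C3, C6 and C7 to O1. O5 stands on C3, and C3 and C6 each bear one hydrogen and share a double bond. C6 is joined by a single bond to C7, the ketone carbon, which bears a methyl group and a double bond to O1.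

Which bonds change? O1-C4 forms and O5-C4 breaks. C7-C6 rises to a double bond, and C3-O5 rises to a double bond. O1-C7 drops to a single bond, and C6-C3 drops to a single bond. The benzene ring, the methoxy group, the methyl group and the doubly bonded oxygen on C4 are drawn alike on both sides.

What is new in the product, `COc1ccc([C:4](=O)[O:1]/[C:7](C)=[CH:6]\[CH:3]=[O:5])cc1`? The acyl group now stands on O1, and O1 is the ester oxygen of a new enol ester. C7 now bears the methyl group, O1 and a double bond, and C3 is an aldehyde carbon with its one hydrogen.

Barriers from the reactant at its lowest located minimum, in electronic energy, in the gas phase, on geometries optimised at B3LYP-D3(BJ)/def2-SVP.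

-2.0 kcal/mol: by so much this step's barrier moves from B3LYP/def2-SVP, 22.4 kcal/mol, to B3LYP-D3(BJ)/def2-SVP, 20.4 kcal/mol.

Eight of ten of the 208 steps of its class computed alike show a move between -1.8 kcal/mol and +0.3 kcal/mol, with a median of -0.1 kcal/mol: this step lies under the lower end of that span.

A small median move, -0.1 kcal/mol: what counts on a next step of this class computed alike is the allowance, 1.7 kcal/mol around the barrier at B3LYP/def2-SVP with the median added: it held in eight of ten or more of these steps.

This step's own sum, 22.3 kcal/mol, misses its barrier at B3LYP-D3(BJ)/def2-SVP by 1.9 kcal/mol: more than the allowance; without the median added the miss is 2.0 kcal/mol; this step is one of the 208 steps counted.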